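Two carbons carry the reacting bonds in `[H]/N=C(N)\[C:5](=N/[H])[C:2](=[O:7])[NH:1]N>>[O+:7]#[C-:2].[H]/N=C(N)\[C:5](=N/[H])[NH:1]N`. C2 is a carbonyl carbon: it holds O7 by a double bond and is singly bonded to N1 and to C5. N1 is the inner nitrogen of a hydrazide group, with one hydrogen and a terminal amino group on it. C5, the neighbour of the carbonyl carbon, bears a double bond to an imine nitrogen with one hydrogen, and a single bond to the carbon of an amidine group, which holds a second imine nitrogen and an amino group. What is called its class here: steps of two public data sets, computed anew, whose bonds form, break and change in order between the same elements and in the same pattern as this one's.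

The reactant `[H]/N=C(N)\[C:5](=N/[H])[C:2](=[O:7])[NH:1]N` is one open-chain molecule, neutral as drawn, and the step splits it into two molecules, `[C-:2]#[O+:7]` and `[H]/N=C(N)\[C:5](=N/[H])[NH:1]N`. Two bonds break, C2-C5 and N1-C2, and one forms, N1-C5. C2-O7 is a double bond in the reactant and a triple bond in carbon monoxide, where C2 is bonded to O7 alone and the formal charges are drawn negative on C2 and positive on O7. In the other product, the new N1-C5 bond puts N1 on C5 in the place that C2 held, and C5 in the place that C2 held on N1. The imine group on C5, the amidine group, the terminal amino group and the hydrogen on N1 stand unchanged on both sides. At the saddle point, N1, C2 and C5 form a three-membered ring, and C2-O7 lies outside it.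

The geometries come from B3LYP-D3(BJ)/def2-SVP; the barriers, electronic energies in the gas phase, count from the minimum at the reactant end of the path. From B3LYP/def2-SVP to B3LYP-D3(BJ)/def2-SVP this step's barrier goes from 84.3 kcal/mol to 83.7 kcal/mol: by -0.6 kcal/mol. For that change the class's median is -0.6 kcal/mol over 58 steps computed alike; eight of ten lie between -1.3 kcal/mol and -0.1 kcal/mol; this step lies inside that span. A next step of this class computed alike: its barrier at B3LYP/def2-SVP plus the class's median, give or take 0.7 kcal/mol, is what to expect at B3LYP-D3(BJ)/def2-SVP: it held in eight of ten or more of these steps. On this step itself 84.3 kcal/mol with the median added gives 83.7 kcal/mol, 0.0 kcal/mol from the 83.7 kcal/mol at B3LYP-D3(BJ)/def2-SVP: within that allowance; without the median added the miss is 0.6 kcal/mol; this step is itself among the 58 steps counted.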